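Which bonds change between the labelled atoms in `C[N:6]1[C:1](=[O:8])[C:2](=O)[CH:7]=[C:3]1c1ccccc1F>>C/[N:6]=[C:3](\c1ccccc1F)[CH:7]=[C:2]=O.[C-:1]#[O+:8]`?

N6 carries a methyl group, and C3 carries a fluorophenyl ring whose fluorine stands on the ring carbon next to the one bonded to C3. C7 lies between C3 and C2 and carries one hydrogen. C1 and C2 each carry a carbonyl oxygen: O8 on C1 and an unlabelled oxygen on C2. As drawn, from left to right, this step is a loss of carbon monoxide from a pyrrole-2,3-dione to an imidoylketene.

The reactant is a five-membered ring of one nitrogen and four carbons. N6 closes this ring through its bonds to C1 and C3, C1-C2 joins the two carbonyl carbons, and C7-C3 is drawn as the double bond of the ring. C1 is an amide carbonyl carbon, and C2 is a ketone carbonyl carbon.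

The product side holds two molecules. One is the open-chain imidoylketene, whose chain runs from N6 through C3 and C7 to C2 and ends in the oxygen on C2. The other is carbon monoxide, made of C1 and O8, drawn with a triple bond, a formal negative charge on C1 and a formal positive charge on O8.

N6-C1 breaks, and C1-C2 breaks. The drawing shows no new bond between atoms that are apart in the reactant. N6-C3 rises to a double bond, the imine of the product. C7-C3 drops to a single bond. C2-C7 rises to a double bond, which gives C2 a double bond on each side. C1-O8 is double in the reactant and triple in the product.

Electronic energies in the gas phase are used throughout; reaction energies are differences between the separate, relaxed molecules of the two sides; one set of geometries, optimised at B3LYP-D3(BJ)/def2-SVP, serves both levels. This step's reaction energy reads 37.6 kcal/mol at B3LYP/def2-SVP and 41.5 kcal/mol at B3LYP-D3(BJ)/def2-SVP: a shift of +3.9 kcal/mol. For this class (226 counted steps), the median shift is +3.9 kcal/mol and eight of ten fall between +3.4 kcal/mol and +4.2 kcal/mol; this step, one of those counted, lies inside that span. Given a further step of the class, the class's rule gives that step's reaction energy at B3LYP-D3(BJ)/def2-SVP as the one at B3LYP/def2-SVP plus 3.9 kcal/mol, usually to within 0.5 kcal/mol, as far as that span reaches from the median; such a margin covers the move from one level to the other and says nothing of the error left at the second. Worked on this step, 37.6 kcal/mol plus 3.9 kcal/mol makes 41.5 kcal/mol: the value at B3LYP-D3(BJ)/def2-SVP, to the tenth.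

How often such an estimate holds was counted on some computed cases of the class; for further cases it may hold less often.

For steps of this kind the more reliable ωB97M-V/def2-TZVP puts the reaction energy about 11 kcal/mol lower than B3LYP-D3(BJ)/def2-SVP does, which would make it about +30 kcal/mol for this step.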